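`COC(=O)[c:9]1c(=O)o[cH:5][cH:8][cH:2]1.C[CH:7]=[CH2:3]`

Bonds C9-C3 and C5-C7 have to be made, and no link between two atoms has to be broken, in the step `COC(=O)[c:9]1c(=O)o[cH:5][cH:8][cH:2]1.C[CH:7]=[CH2:3]>>COC(=O)[C@@:9]12C(=O)O[C@@H:5]([CH:8]=[CH:2]1)[C@H:7](C)[CH2:3]2`.

As drawn, from left to right, this step is a Diels-Alder reaction of a 2-pyrone with an alkene.

What are the two molecules on the left? One is a six-membered ring, a lactone that bears a methyl ester group. Its ring runs from C9 through the lactone carbonyl carbon, the ring oxygen, C5, C8 and C2 back to C9, with double bonds drawn at C9-C2 and C8-C5. The other is propene, its double bond drawn between C7 and C3.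

What sits at the four reacting atoms? C9 carries the methyl ester group. C5 carries one hydrogen and the ring oxygen. C7 carries the methyl group and one hydrogen, and C3 is the methylene end of propene.

What stands on the right? One bridged lactone, with C9 and C5 as its bridgeheads. Three two-atom bridges link them: the lactone carbonyl carbon with the ring oxygen, C2 with C8, and C3 with C7. C9, C5 and C7 are drawn as stereocentres.

What becomes of the drawn double bonds? C9-C2, C8-C5 and C3-C7 each drop to a single bond. C2-C8 rises to a double bond.

All energies are electronic energies in the gas phase; both levels are run on one set of geometries, from B3LYP-D3(BJ)/def2-SVP; a reaction energy is the difference between the separate, relaxed molecules of the two sides.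

At M06-2X/def2-TZVP this step's reaction energy is -28.3 kcal/mol; at ωB97M-V/def2-TZVP it is -32.0 kcal/mol: the reaction energy shifts by -3.7 kcal/mol.

In this class, with 317 steps counted, the shift has a median of -4.1 kcal/mol, eight of ten from -4.7 kcal/mol to -3.5 kcal/mol; among those counted, this step lies inside that span.

As to a further step of the class, the class's rule gives that step's reaction energy at ωB97M-V/def2-TZVP as the one at M06-2X/def2-TZVP less 4.1 kcal/mol, usually to within 0.6 kcal/mol, that span's farthest reach from its median; the margin is on the shift between the two levels alone, not on how accurate either level is.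

On this step: -28.3 kcal/mol less 4.1 kcal/mol gives -32.4 kcal/mol; the calculation at ωB97M-V/def2-TZVP has -32.0 kcal/mol; the difference, 0.4 kcal/mol, is inside the margin.

How often such an estimate holds was counted on some computed cases of the class; for further cases it may hold less often.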